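Start with what sits on the reacting atoms in the drawing: `Cl[c:6]1o[cH:7][cH:3][cH:8]1.COC(=O)C[CH:2]=[O:1]>>COC(=O)C[C@H:2]1[C@:6]2(Cl)O[C@@H:7]([CH:3]=[CH:8]2)[O:1]1`. In the furan, C6 carries the chlorine and stands beside the ring oxygen, while C7, on the other side of that oxygen, carries only hydrogen. In the other partner, C2 is an aldehyde carbon double-bonded to O1, and one methylene separates C2 from the methyl ester.

As drawn, from left to right, this step is a hetero-Diels-Alder reaction of a diene with a heterodienophile.

C6-C2 forms and C7-O1 forms. C2-O1 drops to a single bond, C6-C8 drops to a single bond, C3-C7 drops to a single bond, and C8-C3 rises to a double bond. The reacting atoms make a ring of six at the transition state, which is endo.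

What would the structures lead a chemist to expect? The forecaster reasoned that the furan would have to give up its delocalization on the way to the transition state. It reasoned that an aldehyde carbonyl should be a poor dienophile. The forecaster thought that the ester, one methylene away, would offer only a weak inductive pull. The forecaster reasoned that trading the carbon-oxygen pi bond and the furan's delocalization for two new sigma bonds should still leave the product below the separated molecules.

Now for real heights: unless something else is named, an energy here is an electronic energy at ωB97M-V/def2-TZVP on geometries from B3LYP-D3(BJ)/def2-SVP in the gas phase and a barrier is counted from the separated molecules. The calculation puts this step at a barrier of 21.1 kcal/mol at ωB97M-V/def2-TZVP//B3LYP-D3(BJ)/def2-SVP in the gas phase, in electronic energy, above the separated molecules. The blind forecast of 27.0 kcal/mol for the barrier in electronic energy above the separated molecules at ωB97M-V/def2-TZVP//B3LYP-D3(BJ)/def2-SVP in the gas phase lies 5.9 kcal/mol over the calculated value.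

The same saddle point can be quoted in other kinds of energy. With zero-point energy, the step shows a barrier of 23.1 kcal/mol at ωB97M-V/def2-TZVP//B3LYP-D3(BJ)/def2-SVP in the gas phase, in electronic energy with zero-point energy, above the separated molecules. In enthalpy, the figure is a barrier of 22.1 kcal/mol at ωB97M-V/def2-TZVP//B3LYP-D3(BJ)/def2-SVP in the gas phase, in enthalpy, above the separated molecules.

The free energy of activation is the difference in free energy between the transition state and the starting molecules, the quantity that goes into a rate.

The harmonic treatment gives a barrier of 37.7 kcal/mol at ωB97M-V/def2-TZVP//B3LYP-D3(BJ)/def2-SVP in the gas phase, in free energy (harmonic, 1 atm), above the separated molecules. Handling the low modes after Grimme gives a barrier of 37.8 kcal/mol at ωB97M-V/def2-TZVP//B3LYP-D3(BJ)/def2-SVP in the gas phase, in free energy (low modes after Grimme, 1 atm), above the separated molecules. With the standard state changed, the two figures become a barrier of 35.8 kcal/mol at ωB97M-V/def2-TZVP//B3LYP-D3(BJ)/def2-SVP in the gas phase, in free energy (harmonic, 1 M), above the separated molecules and a barrier of 35.9 kcal/mol at ωB97M-V/def2-TZVP//B3LYP-D3(BJ)/def2-SVP in the gas phase, in free energy (low modes after Grimme, 1 M), above the separated molecules.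

Next, leave the structures alone and change the method. Keeping the structures of the saddle point and of the minima on both sides as B3LYP-D3(BJ)/def2-SVP gave them, the barrier in electronic energy above the separated molecules in the gas phase is 18.5 kcal/mol at B3LYP-D3(BJ)/def2-SVP, 22.3 kcal/mol at M06-2X/def2-TZVP, 15.5 kcal/mol at PBE0-D3(BJ)/def2-SVP, 21.0 kcal/mol at ωB97X-D/def2-SVP and 21.1 kcal/mol at ωB97M-V/def2-TZVP. Going through the methods one at a time, set against B3LYP-D3(BJ)/def2-SVP, M06-2X/def2-TZVP//B3LYP-D3(BJ)/def2-SVP raises the barrier, counted from the separated molecules, by 3.8 kcal/mol; both barriers are in electronic energy in the gas phase. In the same comparison, set against B3LYP-D3(BJ)/def2-SVP, PBE0-D3(BJ)/def2-SVP//B3LYP-D3(BJ)/def2-SVP lowers the barrier, counted from the separated molecules, by 3.0 kcal/mol; both barriers are in electronic energy in the gas phase. Third, set against B3LYP-D3(BJ)/def2-SVP, ωB97X-D/def2-SVP//B3LYP-D3(BJ)/def2-SVP raises the barrier, counted from the separated molecules, by 2.5 kcal/mol; both barriers are in electronic energy in the gas phase.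

Solvent comes at the end of the list. With a continuum around the molecules, the barrier, counted from the separated molecules, rises by 1.3 kcal/mol on the way from the gas phase into a conductor-like polarizable continuum model of acetonitrile, at B3LYP-D3(BJ)/def2-SVP, in electronic energy. Then, the barrier, counted from the separated molecules, rises by 1.3 kcal/mol on the way from the gas phase into the SMD (solvation model based on density) continuum model of acetonitrile, at B3LYP-D3(BJ)/def2-SVP, in electronic energy. For the other solvent on hand, the barrier, counted from the separated molecules, moves by 0.7 kcal/mol on the way from the gas phase into a conductor-like polarizable continuum model of toluene, at B3LYP-D3(BJ)/def2-SVP, in electronic energy: the two values count as about the same.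

The step ends at the bridged acetal `COC(=O)C[C@@H]1O[C@@H]2C=C[C@@]1(Cl)O2`. This step has a reaction energy of -2.6 kcal/mol at ωB97M-V/def2-TZVP//B3LYP-D3(BJ)/def2-SVP in the gas phase, in electronic energy, between the separate, relaxed molecules of the two sides. The blind forecast of -10.0 kcal/mol for the reaction energy in electronic energy between the separate, relaxed molecules of the two sides at ωB97M-V/def2-TZVP//B3LYP-D3(BJ)/def2-SVP in the gas phase lies 7.4 kcal/mol under the calculated value. Its path has a reaction energy of 3.2 kcal/mol at ωB97M-V/def2-TZVP//B3LYP-D3(BJ)/def2-SVP in the gas phase, in electronic energy, between the minima at the two ends of the path. The same path also carries a reaction energy of 10.0 kcal/mol at B3LYP-D3(BJ)/def2-SVP in the gas phase, in electronic energy, between the minima at the two ends of the path.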